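How far has each of the two protons moved at the transition state of this step: `CCC[NH2+:8][C@@](OC)(c1nnc2ccccc2c1O)[O-:3].c1cc[nH:5][c:10](=[O:9])c1>>CCC[NH:8][C@@](OC)(c1nnc2ccccc2c1O)[OH:3].c1cc[n:5][c:10]([OH:9])c1`?

The forecaster judged the charge-separated adduct to be a very poor species in the gas phase. Before we follow that thought further, let us read the drawing together. The substrate `CCC[NH2+:8][C@@]([O-:3])(OC)c1nnc2ccccc2c1O` has one central carbon that bears O3, a methoxy group, the propyl-substituted nitrogen N8 and a fused ring system with a hydroxyl group. N8 carries a positive charge and, among its hydrogens, H8. O3 carries a negative charge. The pyridone `[O:9]=[c:10]1cccc[nH:5]1` carries H5 on N5, and its C10 bears the carbonyl oxygen O9.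

Now look at the right-hand side. In the products, the former H5 is bonded to O3 and the former H8 is bonded to O9, while N8 and O3 have lost their charges. Two bonds form, O3-H5 and H8-O9, and two break, N8-H8 and N5-H5. O9-C10 drops to a single bond.

In kind, the step is a proton relay by way of 2-pyridone that turns a zwitterionic tetrahedral adduct into the neutral form.

Let us go back to the forecaster. It expected the reactant to lie in a shallow minimum. For the free energy, the forecaster assumed that the loss of zero-point energy in the two stretching modes should offset the electronic barrier. Those two thoughts gave it a figure for the barrier.

The two protons came next. The forecaster reasoned that the naked alkoxide at O3 was the strongest base present. It thought the proton on N5 of the pyridone fairly acidic. The forecaster judged O9 of a neutral pyridone to be only a modest base towards the ammonium proton. H5 should therefore go across first, and H8 should wait until the ring gained negative charge. On the forecaster's reading, N5-H5 should be clearly stretched at the saddle point, and N8-H8 should be only moderately stretched.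

Now we can turn to the numbers.

Behind coordinates and energies stands OrbMol v2, a neural network potential.

From here on, gas-phase free energy (298 K, 1 atm, Grimme's treatment of low modes) is meant, measured from the path's first minimum; at the start of the path the molecules form a single complex.

The two sides of the step come out with a reaction energy of 1.0 kcal/mol between the two end minima, where the products lie together as one complex.

The height of the step is what we ask about next, and the computation gives a barrier of 4.1 kcal/mol; the blind guess of 3.0 kcal/mol for the barrier ended up 1.1 kcal/mol too low. The start is one located arrangement of the partners, in one conformer, which need not be the lowest.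

Let us take the protons one at a time. For the bonds, GFN2-xTB gave the Wiberg bond orders.

Begin with H8. The reactant has N8-H8 measuring 1.04 Å at the reactant end of the path. The computed saddle point has N8-H8 at 1.13 Å at the saddle point; the forecast of 1.12 Å for N8-H8 turned out 0.01 Å too short.

On the far side of H8, the product has an H8-O9 distance of 1.00 Å in the path's last minimum. The saddle point has H8-O9 measuring 1.42 Å at the saddle. Its bond orders there are N8-H8 with a bond order of 0.64 and H8-O9 with a bond order of 0.24.

Now take H5, the proton that the pyridone gives up. The product has O3-H5 at 1.00 Å at the product end of the path. The saddle point shows an O3-H5 separation of 1.11 Å at the transition state. The bond orders of this proton at that point are O3-H5 with a bond order of 0.57 and N5-H5 with a bond order of 0.29. In the pyridone ring, the same structure has O9-C10 with a bond order of 1.36.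

One length remains, on the bond that H5 leaves. The reactant has N5-H5 measuring 1.05 Å at the start of the path. The saddle point has N5-H5 at 1.42 Å at the saddle point; the guess of 1.30 Å for N5-H5 lay 0.12 Å too short. The potential approximates ωB97M-V in def2-TZVPD. One shift fitted to DFT on related steps lowered the energy of the saddle point by three tenths of a kcal/mol. A hydrogen bond that is not drawn joins a hydroxyl hydrogen of the substrate to O3 at all three points.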